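The question is which bonds change in `CC(=O)[N-:6]/[N+:3](C)=[N:9]/C1CC1.Br[C:5]#[CH:1]>>CC(=O)[N:6]1[N:3](C)[N:9](C2CC2)[C:5](Br)=[CH:1]1`, and how high the barrier of this step is. The step drawn here, read from left to right, is a 1,3-dipolar cycloaddition of an azimine to an alkyne. Two bonds have to be made, N9-C5 and N6-C1, and no bond has to be broken outright. N9-N3 is drawn double in the azimine and drops to a single bond in the product. C5-C1 is drawn triple in the alkyne and double in the product. The azimine is a chain of three nitrogens: N6 carries the negative formal charge and an acetyl group, N3 in the middle carries the positive formal charge and a methyl group, and N9 carries a cyclopropyl group. The alkyne is bromoethyne, with bromine on C5 and hydrogen on C1. Each new bond joins one end of the nitrogen chain to one end of the alkyne. The product is a neutral five-membered ring of N6, N3, N9, C5 and C1, which holds three adjacent nitrogens and carries neither formal charge. The zero of every barrier is the separated molecules; every barrier here is an electronic energy at B3LYP-D3(BJ)/def2-SVP; nothing was optimised in a solvent model: the gas-phase geometries are kept, and the energy in such a model is computed on them as they are. In a conductor-like polarizable continuum model of acetonitrile this step's barrier is 10.1 kcal/mol; in the SMD (solvation model based on density) continuum model of acetonitrile it is 8.9 kcal/mol; that makes a shift of -1.2 kcal/mol. With 418 steps of this class counted, this change of model moves the barrier by -1.0 kcal/mol in the median; -1.5 kcal/mol to -0.5 kcal/mol covers eight of ten steps; this step belongs to those counted and lies within that span. Where a further step of this class comes in, the class's rule gives that step's barrier in the SMD model of acetonitrile as the one in the conductor-like model of acetonitrile less 1.0 kcal/mol, in most cases within 0.5 kcal/mol, the span's greatest distance from the median; no error of a continuum model is in that margin, only the spread of the shift. Taking this step as the case, 10.1 kcal/mol less 1.0 kcal/mol is 9.1 kcal/mol; computed in the SMD model of acetonitrile, the barrier is 8.9 kcal/mol, and that leaves 0.2 kcal/mol, inside the margin; the barrier in the conductor-like model of acetonitrile, left as it is, lies 1.2 kcal/mol from the value computed in the SMD model of acetonitrile.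

How often such an estimate holds was counted on some computed cases of the class; for further cases it may hold less often.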